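Read the structures as drawn: `C([N:3]1CCN(CC1)c1ncccc1)[C@H]1C[C@]1(c1ccccc1)C(OC)=O.[CH3:2][Br:6]>>c1cnc(N2CC[N+:3](C[C@@H]3[C@](c4ccccc4)(C3)C(=O)OC)([CH3:2])CC2)cc1.[Br-:6]`

The substrate holds a six-membered ring with two nitrogens. N3 is one of them, and its three carbon neighbours are two ring carbons and a methylene group joined to a cyclopropane ring. The other ring nitrogen bears a pyridine ring. In the bromomethane, C2 carries three hydrogens and Br6. In the product, N3 has four carbon neighbours and a formal positive charge, and Br6 stands alone as bromide with a formal negative charge. N3-C2 forms and C2-Br6 breaks.

The step is an SN2 attack on an alkyl halide by a tertiary amine.

How high is the saddle point between these two sides? Which kind of energy does that number use, and from what is it counted?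

For the numbers here, gas-phase electronic energy is meant, counted from the separated molecules, unless noted. Both energies and geometries are those of OrbMol v2 (a neural network potential). For this step the calculation finds a barrier that comes to 21.8 kcal/mol in electronic energy above the separate molecules. The path was traced from a single starting conformer.

What becomes of that number in another kind of energy? Here the next kind is free energy, with a particular handling of soft vibrations. In the treatment of low modes after Grimme, the entropy of each vibration lies between that of a harmonic oscillator and that of a free rotor, and the softer the vibration, the closer it comes to the rotor, while zero-point energy and enthalpy stay harmonic. On the scale of free energy (Grimme's treatment of low modes, at 298 K and 1 atm), the barrier from the isolated molecules is 12.9 kcal/mol above its value in electronic energy. The step then shows a barrier that comes to 34.7 kcal/mol in free energy above the isolated molecules.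

And what of the zero? Two partners offer two of them: the separate molecules, and the two molecules held together at the reactant side. With the second zero, the computation finds a barrier that comes to 25.0 kcal/mol in electronic energy above the complex of the two partners. Counting from the partners' complex instead of the isolated molecules puts 3.2 kcal/mol on the electronic barrier. In free energy, the same zero gives a barrier that comes to 27.5 kcal/mol in free energy above the partners' complex. The potential mimics ωB97M-V with def2-TZVPD.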